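We start with what sits on the reacting atoms in `Fc1ccc([N:3]=[N+:7]=[N-:8])cc1.C[C:2](CC#N)=[CH2:5]>>C[C@:2]1(CC#N)[N:8]=[N:7][N:3](c2ccc(F)cc2)[CH2:5]1`. C2 carries a methyl group and a cyanomethyl group, and C5 is a bare methylene end. N3 carries the para-fluorophenyl ring, and N8 is the terminal nitrogen of the azide. We draw two new bonds, N3-C5 and N8-C2, and the product holds a five-membered ring. C5-C2 drops to a single bond, and so does N3-N7.

As drawn, from left to right, this step is a 1,3-dipolar cycloaddition of an azide to an alkene.

The forecaster reasoned that the cyano group stands one carbon off the double bond and cannot conjugate. It judged the alkene unactivated and expected no acceleration from it. The forecaster expected the barrier to come from breaking the alkene pi bond and bending the linear azide. The forecaster reasoned that two pi bonds give way to two new sigma bonds, and it expected a clearly exothermic step.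

How high is the climb? We need a convention on the board: unless something else is named, barriers are counted from the separated molecules and given in electronic energy, in the gas phase, at ωB97M-V/def2-TZVP//B3LYP-D3(BJ)/def2-SVP. The calculation gives an 18.9 kcal/mol barrier above the separated molecules, in electronic energy at ωB97M-V/def2-TZVP//B3LYP-D3(BJ)/def2-SVP in the gas phase. The blind forecast of 22.0 kcal/mol for the barrier in electronic energy above the separated molecules at ωB97M-V/def2-TZVP//B3LYP-D3(BJ)/def2-SVP in the gas phase was 3.1 kcal/mol too high.

Now we walk through the kinds of energy. With zero-point energy included we write a 19.9 kcal/mol barrier above the separated molecules, in electronic energy with zero-point energy at ωB97M-V/def2-TZVP//B3LYP-D3(BJ)/def2-SVP in the gas phase. Going from electronic energy to electronic energy with zero-point energy at B3LYP-D3(BJ)/def2-SVP in the gas phase moves the barrier, counted from the separated molecules, by 1.0 kcal/mol: the two values count as about the same.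

The enthalpy of activation is the enthalpy of the saddle point minus the enthalpy of the separated molecules, with zero-point and thermal energy and a pressure-volume term counted in. On that scale we write a 19.4 kcal/mol barrier above the separated molecules, in enthalpy at ωB97M-V/def2-TZVP//B3LYP-D3(BJ)/def2-SVP in the gas phase. Going from electronic energy to enthalpy at B3LYP-D3(BJ)/def2-SVP in the gas phase moves the barrier, counted from the separated molecules, by 0.5 kcal/mol: the two values count as about the same.

Free energy is the next line on the board, with a 33.0 kcal/mol barrier above the separated molecules, in free energy (harmonic, 1 atm) at ωB97M-V/def2-TZVP//B3LYP-D3(BJ)/def2-SVP in the gas phase. Going from electronic energy to free energy (harmonic, 1 atm) at B3LYP-D3(BJ)/def2-SVP in the gas phase raises the barrier, counted from the separated molecules, by 14.1 kcal/mol. The low modes get their own treatment in a 34.0 kcal/mol barrier above the separated molecules, in free energy (low modes after Grimme, 1 atm) at ωB97M-V/def2-TZVP//B3LYP-D3(BJ)/def2-SVP in the gas phase. Changing the standard state brings us to a 31.1 kcal/mol barrier above the separated molecules, in free energy (harmonic, 1 M) at ωB97M-V/def2-TZVP//B3LYP-D3(BJ)/def2-SVP in the gas phase. Both changes at once give a 32.1 kcal/mol barrier above the separated molecules, in free energy (low modes after Grimme, 1 M) at ωB97M-V/def2-TZVP//B3LYP-D3(BJ)/def2-SVP in the gas phase.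

We keep the structures and change the method. Level after level on the same structures (the saddle point and the minima on both sides, from B3LYP-D3(BJ)/def2-SVP), the barrier in electronic energy above the separated molecules in the gas phase reads 12.7 kcal/mol at B3LYP-D3(BJ)/def2-SVP, 17.7 kcal/mol at M06-2X/6-311+G(d,p), 16.1 kcal/mol at M06-2X/6-31G(d) and 18.9 kcal/mol at ωB97M-V/def2-TZVP. With B3LYP-D3(BJ)/def2-SVP as the reference, M06-2X/6-311+G(d,p)//B3LYP-D3(BJ)/def2-SVP gives a barrier, counted from the separated molecules, that is 5.0 kcal/mol higher, in electronic energy in the gas phase. With B3LYP-D3(BJ)/def2-SVP as the reference, M06-2X/6-31G(d)//B3LYP-D3(BJ)/def2-SVP gives a barrier, counted from the separated molecules, that is 3.4 kcal/mol higher, in electronic energy in the gas phase.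

The barrier, counted from the separated molecules, rises by 1.3 kcal/mol on the way from the gas phase into a conductor-like polarizable continuum model of toluene, at B3LYP-D3(BJ)/def2-SVP, in electronic energy. The barrier, counted from the separated molecules, moves by 0.1 kcal/mol on the way from the gas phase into the SMD (solvation model based on density) continuum model of toluene, at B3LYP-D3(BJ)/def2-SVP, in electronic energy: the two values count as about the same. The barrier, counted from the separated molecules, rises by 2.3 kcal/mol on the way from the gas phase into a conductor-like polarizable continuum model of acetonitrile, at B3LYP-D3(BJ)/def2-SVP, in electronic energy. The barrier, counted from the separated molecules, moves by 0.8 kcal/mol on the way from the gas phase into the SMD (solvation model based on density) continuum model of acetonitrile, at B3LYP-D3(BJ)/def2-SVP, in electronic energy: the two values count as about the same.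

Where does the step lead? The step shows a reaction energy that comes to -20.3 kcal/mol between the minima at the two ends of the path, in electronic energy at B3LYP-D3(BJ)/def2-SVP in the gas phase. The step has a reaction energy that comes to -24.9 kcal/mol between the minima at the two ends of the path, in electronic energy at ωB97M-V/def2-TZVP//B3LYP-D3(BJ)/def2-SVP in the gas phase. The step also has a reaction energy that comes to -31.9 kcal/mol between the separate, relaxed molecules of the two sides, in electronic energy at ωB97M-V/def2-TZVP//B3LYP-D3(BJ)/def2-SVP in the gas phase. The blind forecast of -30.0 kcal/mol for the reaction energy in electronic energy between the separate, relaxed molecules of the two sides at ωB97M-V/def2-TZVP//B3LYP-D3(BJ)/def2-SVP in the gas phase was 1.9 kcal/mol too high, which counts as a hit.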